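From the structures alone, the forecaster reasoned that the trifluoromethyl radical in `C(=O)(N([c:4]1[cH:9][cH:1]ccn1)[C@H](CN1CCN(CC1)Cc1ccccc1)C)c1cc([N+](=O)[O-])ccc1.F[C:3](F)F>>C[C@H](N(C(c1cc(ccc1)[N+](=O)[O-])=O)[C:4]1[C@H:9]([CH:1]=CC=N1)[C:3](F)(F)F)CN1CCN(Cc2ccccc2)CC1` would be strongly electrophilic and very reactive. The step is an addition of a small carbon radical to a ring carbon of a six-membered aromatic ring. As drawn, C9-C3 forms and no bond breaks. C9 is a ring carbon bonded to C4 and C1, and C4 carries the amide nitrogen as well as the ring nitrogen. In the product C9 bears the trifluoromethyl group, C4-C9 and C9-C1 are drawn as single bonds, and the radical centre is drawn on C4.

The forecaster reasoned that such a radical should add with a small barrier even to an aromatic ring. An electron-poor pyridine ring was expected to raise the barrier slightly compared with benzene. The forecaster judged C9 to be a relatively electron-rich site, since it stands ortho to the carbon bearing the nitrogen substituent. It expected the spin to rest on C4 next to the amide nitrogen. The forecaster thought this help would be modest, because the acyl group and the nitrobenzoyl ring should reduce the donation of that nitrogen. A slight cost was expected from the tertiary amide next to C9. The forecaster argued that dispersion and polar attraction with the large substrate should lower the saddle point. The forecaster concluded that the barrier would be small and positive. The forecaster reasoned that a strongly exothermic step should have an early transition state. C9-C3 was expected to be long there, beyond a normal bond.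

Behind geometries and energies stands OrbMol v2, a neural network potential. Throughout, the zero is the separated molecules, with gas-phase electronic energy. The computation finds a barrier of 4.7 kcal/mol. The blind forecast of 3.0 kcal/mol for the barrier lies 1.7 kcal/mol under the calculated value. The step as a whole has a reaction energy that comes to -24.5 kcal/mol between the separate, relaxed molecules of both sides. The path was followed from one starting conformer.

The ring bonds around C9 show C4-C9 of length 1.39 Å at the start of the path and C9-C1 at 1.38 Å at the reactant end of the path. The same bonds, joined by the new one, show C4-C9 of length 1.51 Å at the end of the path, C9-C1 at 1.50 Å at the product end of the path and C9-C3 at 1.53 Å in the path's last minimum. The ring bonds also appear with a C4-C9 length of 1.42 Å in the transition state and C9-C1 at 1.40 Å at the saddle point. The new bond appears with C9-C3 at 2.24 Å at the transition state. The guess of 2.32 Å for C9-C3 is 0.08 Å longer than the calculated value. The potential aims to copy ωB97M-V/def2-TZVPD. To agree with DFT on like steps, the energy of the separated reactants was raised by four tenths of a kcal/mol.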